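`FC(F)(F)[C:7]#[N+:9][S-:6].C/[CH:5]=[N:8]/c1ccc(Cl)cc1>>C[C@H:5]1[S:6][N:9]=[C:7](C(F)(F)F)[N:8]1c1ccc(Cl)cc1`

`FC(F)[C:7]#[N+:9][S-:6].C/[CH:5]=[N:8]/c1ccc(Cl)cc1>>C[C@H:5]1[S:6][N:9]=[C:7](C(F)F)[N:8]1c1ccc(Cl)cc1`

The two reactions shown share their class: either one, taken from left to right as drawn, is a 1,3-dipolar cycloaddition of a nitrile sulfide to an imine.

The trifluoromethyl member and the difluoromethyl member use the same imine on the left-hand side: a double bond N8-C5, with a methyl group and a hydrogen on C5 and a chlorophenyl ring on N8. Its partner on that side is a nitrile sulfide in which N9 stands between C7 and S6, with a triple bond C7-N9, a formal plus charge on N9 and a formal minus charge on S6. On the right-hand side of each member stands one molecule, a five-membered ring of C5, S6, N9, C7 and N8. Reading the drawing, the changes are the same for both members. The right-hand side has two bonds that the left-hand side lacks: C7-N8 forms, joining the imine nitrogen to the nitrile carbon, and S6-C5 forms, joining the sulfur to the imine carbon. No link between two atoms is lost outright, but N8-C5 drops to a single bond and C7-N9 goes from triple to double. The two formal charges are gone, and C5 is drawn as a stereocentre. The one group changed is the one on C7: its carbon bears three fluorines in the trifluoromethyl member, two fluorines and a hydrogen in the difluoromethyl member. On both sides that group sits directly on C7, an atom whose bonds change: on the nitrile carbon at the left, on the ring carbon at the right.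

Lower means further towards the negative; at 1.0 kcal/mol or less apart, two reaction energies are too close to call; one definition serves both members: right-hand side less left-hand side, taken between the separate, relaxed molecules of the two sides; only the level changes; the reaction energies stay electronic and in the gas phase; the four numbers rest on the structures optimised at B3LYP-D3(BJ)/def2-SVP.

At M06-2X/def2-TZVP the trifluoromethyl member shows a reaction energy of -48.9 kcal/mol, the difluoromethyl member one of -47.8 kcal/mol; the trifluoromethyl member's reaction energy is the lower of the two, by 1.1 kcal/mol.

Taken at ωB97M-V/def2-TZVP, the reaction energy is -53.9 kcal/mol in the trifluoromethyl member's case and -53.0 kcal/mol in the difluoromethyl member's; the two differ by 0.9 kcal/mol: too close to call.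

The difference, the difluoromethyl member's reaction energy less the trifluoromethyl member's, is what a formal exchange would cost or give: the difluoromethyl member's reaction forwards together with the trifluoromethyl member's backwards.

Between M06-2X/def2-TZVP and ωB97M-V/def2-TZVP the shifts in reaction energy are -5.0 kcal/mol for the trifluoromethyl member, -5.2 kcal/mol for the difluoromethyl member; that takes the difference from +1.1 kcal/mol to +0.9 kcal/mol: a change of 0.2 kcal/mol.

From 56 reactions of this class 67 pairs were formed and counted: 0.5 kcal/mol is the median size of a difference's change, 4.5 kcal/mol that of a reaction energy's shift; in eight pairs out of ten the change is 0.8 kcal/mol or less; a lower member can be named at M06-2X/def2-TZVP in 54 pairs: at ωB97M-V/def2-TZVP the same member is lower in 53, the other in none, and the call is too close in 1; this pair is part of that count.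

On a further pair from this class, carry the difference at M06-2X/def2-TZVP over unchanged; eight times out of ten the difference at ωB97M-V/def2-TZVP lies within 0.8 kcal/mol of that; the lower member stays the lower in 53 of 54 pairs that can be ranked; one reaction energy alone shifts by 4.5 kcal/mol in the median, at least double the 0.5 kcal/mol of a difference; agreement between the two settings is counted; the accuracy of either level is a separate matter.

In this pair the difference changes by 0.2 kcal/mol, within the rule's 0.8 kcal/mol; the trifluoromethyl member lies lower at M06-2X/def2-TZVP, while at ωB97M-V/def2-TZVP no lower member can be named.

How often such an estimate holds was counted on some computed cases of the class; for further cases it may hold less often.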